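`N#CC[C:1](CC#N)=[N+:6]([O-])[O-].COCC[CH:7]=[O:3]`

C1 carries two methylene arms, each ending in a cyano group, and is double-bonded to N6, a formally positive nitrogen that also holds two formally negative oxygens. C7 is an aldehyde carbon: it is double-bonded to O3 and bears one hydrogen and a two-carbon chain that ends in a methoxy group. Partner A is `N#CC[C:1](CC#N)=[N+:6]([O-])[O-]`, which bears C1 and N6, and partner B is `COCC[CH:7]=[O:3]`, which bears O3 and C7. The step as drawn is `N#CC[C:1](CC#N)=[N+:6]([O-])[O-].COCC[CH:7]=[O:3]>>COCC[C@@H:7]([C:1](CC#N)(CC#N)[N+:6](=O)[O-])[O-:3]`. As drawn, from left to right, this step is an addition of a nitronate to an aldehyde, the carbon-carbon step of the Henry reaction.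

One new bond forms, C1-C7. C1-N6 drops to a single bond, C7-O3 drops to a single bond and one bond from N6 to oxygen rises to a double bond, and O3 ends as an oxygen with a formal negative charge. Nothing in the drawing says how these changes are shared out along the path.

Which partner gives electrons to the other? The frontier orbitals speak to the direction of flow: the gap from the HOMO of partner A to the LUMO of partner B at B3LYP-D3(BJ)/ma-def2-SVP (with p functions on hydrogen), 4.4 eV, is smaller than the gap from the HOMO of partner B to the LUMO of partner A at B3LYP-D3(BJ)/ma-def2-SVP (with p functions on hydrogen), 6.7 eV. Bond orders are Wiberg bond orders in the IAO basis and charges are IAO charges, at B3LYP-D3(BJ)/ma-def2-SVP (with p functions on hydrogen). With these charges, partner A has given up 0.46 e of charge at the transition state. The reacting carbon of partner A goes from C1 with a charge of -0.05 e at the reactant end of the path to C1 with a charge of 0.01 e at the transition state. Its counterpart in partner B goes from C7 with a charge of 0.29 e at the reactant end of the path to C7 with a charge of 0.21 e at the transition state.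

How far has each of C1-C7, C1-N6 and C7-O3 come at the saddle point? The optimised structure has C1-C7 measuring 1.92 Å and C1-C7 with a bond order of 0.53. It also has C1-N6 with a bond order of 1.06 and C7-O3 with a bond order of 1.40. C1-C7 has made 68% of its change in bond order. Next along the path comes C1-C7 measuring 1.69 Å at the product end of the path. Where does this structure lie between the two ends? The saddle point is late.

How high is the climb to this point, and how does the answer vary with the density functional? Unless something else is named, an energy here is a free energy (harmonic, 1 atm) at ωB97M-V/def2-TZVP on geometries from B3LYP-D3(BJ)/ma-def2-SVP (with p functions on hydrogen) in a conductor-like polarizable continuum model of dimethyl sulfoxide and a barrier is counted from the separated molecules; the geometries were optimised in that medium too. Level after level on the same structures (the saddle point and the minima on both sides, from B3LYP-D3(BJ)/ma-def2-SVP (with p functions on hydrogen)), the barrier in free energy (harmonic, 1 atm) above the separated molecules in a conductor-like polarizable continuum model of dimethyl sulfoxide reads 17.8 kcal/mol at B3LYP-D3(BJ)/ma-def2-SVP (with p functions on hydrogen), 19.1 kcal/mol at B3LYP-D3(BJ)/def2-TZVP, 16.1 kcal/mol at PBE0-D3(BJ)/def2-TZVP, 19.9 kcal/mol at ωB97X-D/def2-TZVP and 18.6 kcal/mol at ωB97M-V/def2-TZVP. Where does the step end? It closes with a 15.2 kcal/mol reaction energy at ωB97M-V/def2-TZVP//B3LYP-D3(BJ)/ma-def2-SVP (with p functions on hydrogen) in a conductor-like polarizable continuum model of dimethyl sulfoxide, in free energy (harmonic, 1 atm), between the separate, relaxed molecules of the two sides.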